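Which atoms of these two molecules join, and what sits on each of them?

Start from the groups on the labelled atoms, in the drawing of the step: `O=c1o[cH:3][cH:5][cH:2][cH:9]1.COC(=O)[C:4](CO)=[CH2:6]>>COC(=O)[C@:4]1(CO)[C@H:9]2C(=O)O[C@H:3]([CH:5]=[CH:2]2)[CH2:6]1`.

The step drawn here, read from left to right, is a Diels-Alder reaction of a 2-pyrone with an alkene.

On the left stands the pyrone, a six-membered ring of five carbons and one oxygen. From the ring oxygen the ring runs through C3, C5, C2 and C9 to a carbonyl carbon, which closes back onto that oxygen. C3 therefore has the ring oxygen as a neighbour, C9 has the carbonyl carbon, and each of the four labelled ring carbons carries one hydrogen.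

Beside it stands the alkene, whose double bond joins C4 and C6. C6 is a methylene end with two hydrogens. C4 carries a methyl ester group and a hydroxymethyl group, and no hydrogen.

On the right stands one molecule, a bicyclic lactone, drawn with stereocentres at C3, C4 and C9. Two bonds form: C9-C4 and C3-C6. C9 now has as neighbours its hydrogen, the ring carbonyl carbon, C2 and C4. C3 has its hydrogen, the ring oxygen, C5 and C6. C4 is bonded to four carbons: C9, C6, the ester carbonyl carbon and the hydroxymethyl carbon.

Drawn with alternating bonds, the pyrone has its carbon-carbon double bonds at C5-C3 and C9-C2. Each of these drops to a single bond, and C4-C6 drops to a single bond as well. C2-C5 rises to a double bond. C9 and C3 are now linked by way of C2 and C5, by way of the carbonyl carbon and the ring oxygen, and by way of C4 and C6.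

The energies are electronic, in the gas phase; each reaction energy is taken between the separate, relaxed molecules of the two sides; both levels are run on one set of geometries, from B3LYP-D3(BJ)/def2-SVP.

From B3LYP/def2-SVP to B3LYP-D3(BJ)/def2-SVP this step's reaction energy goes from -15.2 kcal/mol to -26.5 kcal/mol, a shift of -11.3 kcal/mol.

Among the 317 steps counted for this class, the shift has a median of -10.4 kcal/mol, eight of ten from -12.2 kcal/mol to -8.8 kcal/mol; among those counted, this step lies inside that span.

With a further step of this class in hand, its reaction energy at B3LYP/def2-SVP less 10.4 kcal/mol stands for the one at B3LYP-D3(BJ)/def2-SVP, give or take 1.8 kcal/mol, as far as that span reaches from the median; the margin is on the shift between the two levels alone, not on how accurate either level is.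

This step by the rule: -15.2 kcal/mol less 10.4 kcal/mol comes to -25.6 kcal/mol; the value computed at B3LYP-D3(BJ)/def2-SVP is -26.5 kcal/mol, a gap of 0.9 kcal/mol, inside the margin.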